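`C[S@:7]([CH2:1][C:6](C=O)=[CH2:9])=[O:5]>>C[S:7][O:5][CH2:9][C:6](C=O)=[CH2:1]`

`C[S@@:7]([CH2:1][C:6](c1ncco1)=[CH2:9])=[O:5]>>C[S:7][O:5][CH2:9][C:6](c1ncco1)=[CH2:1]`

Each of the two reactions drawn here, read from left to right, is a [2,3]-sigmatropic rearrangement of an allylic sulfoxide or selenoxide (the Mislow-Evans type).

Both the formyl member and the oxazol-2-yl member share one framework: a sulfur atom, S7, carries a methyl group and a doubly bonded oxygen, O5, and is joined through the methylene carbon C1 to the alkene carbon C6, whose double bond runs to the terminal methylene carbon C9. In both reactions the new bond C9-O5 forms and C1-S7 breaks. S7-O5 drops to a single bond, C9-C6 drops to a single bond, and C6-C1 rises to a double bond. The one group that is changed sits on C6. In the formyl member C6 carries a formyl group, attached through its carbonyl carbon; in the oxazol-2-yl member C6 carries a five-membered oxazole ring, attached through the ring carbon between its nitrogen and its oxygen. C6 is an end of neither the bond that forms nor the bond that breaks; it is directly bonded to C9 and C1, the carbons that carry those two bonds. Each product is an allylic sulfenate ester: S7 keeps its methyl group and is singly bonded to O5, O5 is bonded to C9, and C1 is the terminal methylene carbon.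

The two barriers have one kind of zero: the reactant at its lowest located minimum; both media are asked on one set of geometries, optimised in the gas phase; every barrier below is an electronic energy at B3LYP-D3(BJ)/def2-SVP; a gap is called only where it is larger than 1.0 kcal/mol. In the gas phase the barrier is 13.2 kcal/mol for the formyl member and 16.3 kcal/mol for the oxazol-2-yl member; between the two lies a gap of 3.1 kcal/mol, the formyl member being the lower. In a conductor-like polarizable continuum model of toluene, the formyl member has a barrier of 14.2 kcal/mol and the oxazol-2-yl member one of 16.9 kcal/mol: the formyl member has the lower one, by 2.7 kcal/mol. The change from the gas phase to the conductor-like model of toluene moves the formyl member's barrier by +1.0 kcal/mol and the oxazol-2-yl member's by +0.6 kcal/mol: the gap (the oxazol-2-yl member's barrier less the formyl member's) goes from +3.1 kcal/mol to +2.7 kcal/mol and so moves by 0.4 kcal/mol. With 156 pairs of 125 reactions of this class counted, the same change of medium moves a barrier by 1.5 kcal/mol in the median and a pair's gap by 0.2 kcal/mol, sizes without sign; eight of ten gaps move by 0.6 kcal/mol or less; 86 of the pairs have a gap that is called in the gas phase: in the conductor-like model of toluene the order is kept in 77 of these, turned round in none and too close to call in 9; this pair is one of those counted. Turning to a further pair of the class, take the gap in the gas phase as the estimate of the gap in the conductor-like model of toluene, usually to within 0.6 kcal/mol; the barriers themselves move at least twice as far: 1.5 kcal/mol in the median against 0.2 kcal/mol; what is counted is how the change of medium carries through a pair, not the error of the continuum model. Here the gap moves by 0.4 kcal/mol and so lies within the 0.6 kcal/mol that eight of ten keep; the formyl member has the lower barrier in the gas phase and in the conductor-like model of toluene alike: the order holds.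

How often such an estimate holds was counted on some computed cases of the class; for further cases it may hold less often.

A basis as small as def2-SVP describes oxidised sulfur poorly. Outside that comparison, on the same geometries, the more reliable ωB97M-V/def2-TZVP gives gas-phase barriers of 24.2 kcal/mol for the formyl member and 27.7 kcal/mol for the oxazol-2-yl member.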